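The question is which bonds change in `Fc1ccccc1/[C:11]([CH:8]=[CH2:7])=[CH:3]/[CH:2]=[CH:9]\[CH3:6]>>Fc1ccccc1[C:11](=[CH:8]/[CH3:7])/[CH:3]=[CH:2]\[CH:9]=[CH2:6]`, and how high the barrier of this step stands.

The reacting atoms are the two ends of one carbon chain: C6 is a methyl carbon on C9 and carries H6, and C7 is the methylene end on C8. As drawn, from left to right, this step is a [1,7]-sigmatropic hydrogen shift.

The reactant is an open-chain triene of seven carbons, running C7, C8, C11, C3, C2, C9, C6, with double bonds at C8-C7, C3-C11 and C9-C2 and single bonds between them. Its one substituent is a phenyl ring on C11, two bonds from C7 and four from C6, and this ring carries fluorine ortho to the point of attachment. C6 and C7 bear only hydrogen beyond their chain neighbours. As drawn, the aryl ring stands trans to C2 across C3-C11, so C8 and C2 are cis across that bond; across C9-C2, C3 and C6 are cis.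

H6 passes from one chain end to the other: the H6-C6 bond breaks and the H6-C7 bond forms. Along the chain, C6-C9, C2-C3 and C11-C8 each rise to a double bond, while C8-C7, C3-C11 and C9-C2 each drop to a single bond. The aryl ring and its bond to C11 stay as drawn.

In the product, C6 is a methylene end on C9, C7 is a methyl carbon carrying the former H6, and C11 holds its aryl ring and a double bond to C8.

Electronic energies in the gas phase, barriers from the reactant at its lowest located minimum; both levels on geometries from B3LYP-D3(BJ)/def2-SVP. Between B3LYP/def2-SVP and B3LYP-D3(BJ)/def2-SVP this step's barrier moves by -2.0 kcal/mol: from 24.0 kcal/mol to 22.0 kcal/mol. Over 210 steps of the class, computed alike, that change has a median of -2.5 kcal/mol; its middle eight tenths run from -4.8 kcal/mol to -1.0 kcal/mol: this step lies inside that span. For a next step of this class computed alike: add the class's median to the barrier at B3LYP/def2-SVP and allow for 2.3 kcal/mol: in eight of ten or more of these steps the sum lay that near the barrier at B3LYP-D3(BJ)/def2-SVP. For this step too the sum came within the allowance: 21.5 kcal/mol, 0.5 kcal/mol from its barrier at B3LYP-D3(BJ)/def2-SVP; with nothing added the two barriers lie 2.0 kcal/mol apart; this step is itself among the 210 steps counted.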